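`O=[S:7]1(=O)[CH2:6][C:3](F)=[CH:1][C@H:5]1c1ccccc1`

A phenyl group sits on C5, the ring carbon bonded to the sulfur S7, and a varied group sits on C3, the alkene carbon next to the methylene carbon C6. Each reactant is a ring of five atoms: S7, C6, C3, C1 and C5, with a double bond drawn between C3 and C1. The fluoro member serves as the model: `O=[S:7]1(=O)[CH2:6][C:3](F)=[CH:1][C@H:5]1c1ccccc1>>O=[S:7]=O.F[C:3](=[CH2:6])/[CH:1]=[CH:5]\c1ccccc1`. C6-S7 and C5-S7 break, and sulfur dioxide, `O=S=O`, leaves the ring. In the same step, C6-C3 rises to a double bond, C1-C5 rises to a double bond, and C3-C1 drops to a single bond. The organic product is a diene, here `C=C(F)/C=C\c1ccccc1`, with the phenyl group at one terminus and the varied group on an inner carbon.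

Only the group on C3 differs from member to member. It stands on neither carbon that is bonded to S7, yet C3 is bonded directly to C6. Two members carry a halogen directly on C3: the fluoro reactant `O=[S:7]1(=O)[CH2:6][C:3](F)=[CH:1][C@H:5]1c1ccccc1` and the chloro reactant `O=[S:7]1(=O)[CH2:6][C:3](Cl)=[CH:1][C@H:5]1c1ccccc1`. The other two attach a fluorine-bearing carbon to C3: the difluoromethyl reactant `O=S1(=O)CC(C(F)F)=C[C@H]1c1ccccc1` and the trifluoromethyl reactant `O=S1(=O)CC(C(F)(F)F)=C[C@H]1c1ccccc1`.

The forecaster reasoned that the phenyl group would act alike in all four members and that the group on C3 alone would set the order. It reasoned that C3 would pass from an isolated alkene carbon to the inner carbon of a conjugated diene. The forecaster argued that a group at ease on such a delocalized array should lower the barrier if it could also take up charge loosened at C6-S7. The forecaster judged that chloro would have the lowest barrier because of its polarizability and weak pi donation. The difluoromethyl member was expected to come next because its retained hydrogen could interact with the forming pi bond. The trifluoromethyl member was expected to be higher still because it would only withdraw electrons, with no such help. Fluoro was expected to have the highest barrier because fluorine would be the most electronegative and hardest group and would disfavor added conjugated character at C3.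

Unless something else is named, an energy here is an electronic energy at ωB97M-V/def2-TZVP on geometries from B3LYP-D3(BJ)/def2-SVP in the gas phase, and a barrier is counted from the reactant at its lowest located minimum.

Now the sequence of barriers. The blind forecast that the barriers would rise in the order the chloro member, the difluoromethyl member, the trifluoromethyl member and the fluoro member does not hold: in rising order of the barrier in electronic energy above the reactant at its lowest located minimum at ωB97M-V/def2-TZVP//B3LYP-D3(BJ)/def2-SVP in the gas phase: the fluoro member, 32.8 kcal/mol; the difluoromethyl member, 34.4 kcal/mol, and the chloro member, 34.5 kcal/mol, and the trifluoromethyl member, 35.4 kcal/mol, about the same. These values leave a range of 2.6 kcal/mol between the lowest and the highest value of the barrier in electronic energy above the reactant at its lowest located minimum at ωB97M-V/def2-TZVP//B3LYP-D3(BJ)/def2-SVP in the gas phase in the series.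

The same four transition states carry a second set of barriers. It contains a 17.7 kcal/mol barrier in electronic energy above the reactant at its lowest located minimum at B3LYP-D3(BJ)/def2-SVP in the gas phase for the fluoro member. Beside this stands a 19.0 kcal/mol barrier in electronic energy above the reactant at its lowest located minimum at B3LYP-D3(BJ)/def2-SVP in the gas phase for the difluoromethyl member. Then comes a 20.1 kcal/mol barrier in electronic energy above the reactant at its lowest located minimum at B3LYP-D3(BJ)/def2-SVP in the gas phase for the trifluoromethyl member. Also part of it is a 19.0 kcal/mol barrier in electronic energy above the reactant at its lowest located minimum at B3LYP-D3(BJ)/def2-SVP in the gas phase for the chloro member. For this set the calculation gives a range of 2.4 kcal/mol between the lowest and the highest value of the barrier in electronic energy above the reactant at its lowest located minimum at B3LYP-D3(BJ)/def2-SVP in the gas phase in the series.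

What does the loss of sulfur dioxide cost overall in each member? The calculation finds a reaction energy for the fluoro member of 15.9 kcal/mol in electronic energy between the separate, relaxed molecules of the two sides at ωB97M-V/def2-TZVP//B3LYP-D3(BJ)/def2-SVP in the gas phase. Alongside stands a reaction energy for the difluoromethyl member of 18.5 kcal/mol in electronic energy between the separate, relaxed molecules of the two sides at ωB97M-V/def2-TZVP//B3LYP-D3(BJ)/def2-SVP in the gas phase. The series continues with a reaction energy for the trifluoromethyl member of 17.5 kcal/mol in electronic energy between the separate, relaxed molecules of the two sides at ωB97M-V/def2-TZVP//B3LYP-D3(BJ)/def2-SVP in the gas phase. Completing the set is a reaction energy for the chloro member of 17.3 kcal/mol in electronic energy between the separate, relaxed molecules of the two sides at ωB97M-V/def2-TZVP//B3LYP-D3(BJ)/def2-SVP in the gas phase.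

How far have the two breaking bonds come at the transition state? Bond orders are Wiberg bond orders in the IAO basis, at B3LYP-D3(BJ)/def2-SVP. The transition state is central in all four members. C6-S7 has covered 43% of the way to its product bond order at the transition state of the fluoro member, and C5-S7 has covered 64% of the way to its product bond order. C6-S7 has covered 47% of the way to its product bond order at the transition state of the difluoromethyl member, and C5-S7 has covered 67% of the way to its product bond order. On average the two breaking bonds stand at 59% of their change in bond order at the transition state of the trifluoromethyl member, and at the transition state of the trifluoromethyl member, C6-S7 is less advanced than C5-S7. On average the two breaking bonds stand at 55% of their change in bond order at the transition state of the chloro member, and C5-S7 is further along than C6-S7 at the transition state of the chloro member.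

Now one distance, the breaking C5-S7. The halogen-bearing members show C5-S7 measuring 2.50 Å at the transition state of the fluoro member and C5-S7 measuring 2.53 Å at the transition state of the chloro member. The two with a fluorine-bearing carbon on C3 show C5-S7 measuring 2.53 Å at the transition state of the difluoromethyl member and C5-S7 measuring 2.53 Å at the transition state of the trifluoromethyl member.

How evenly do the two breaking bonds change? The halogen-bearing members have a synchronicity of 0.80 at the transition state of the fluoro member and a synchronicity of 0.79 at the transition state of the chloro member. The other two have a synchronicity of 0.82 at the transition state of the difluoromethyl member and a synchronicity of 0.83 at the transition state of the trifluoromethyl member.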